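`Clc1cccc(/[CH:5]=[S+:7]/[O-:2])c1.CS[CH:1]=[CH2:3]>>CS[C@H:1]1[O:2][S:7][C@H:5](c2cccc(Cl)c2)[CH2:3]1`

`Fc1c(F)c(F)c(/[CH:5]=[S+:7]/[O-:2])c(F)c1F.CS[CH:1]=[CH2:3]>>CS[C@H:1]1[O:2][S:7][C@H:5](c2c(F)c(F)c(F)c(F)c2F)[CH2:3]1`

The two reactions drawn here belong to one class: read from left to right, each is a 1,3-dipolar cycloaddition of a sulfine (a thiocarbonyl oxide) to an alkene.

What stays the same in both reactions is the alkene and the reacting core of the dipole. The alkene carries a methylthio group on C1, and its double bond joins C1 to the methylene carbon C3. The sulfine has a chain of three atoms, C5, S7 and O2, with a double bond C5-S7, a formal positive charge on the middle atom S7 and a formal negative charge on the terminal atom O2; C5 bears one hydrogen and one aryl group. Two new bonds form: C5-C3 closes between the sulfine carbon and the methylene end of the alkene, and O2-C1 closes between the sulfine oxygen and the alkene carbon that bears sulfur. As drawn, no bond breaks. C5-S7 drops to a single bond, and C3-C1 drops to a single bond. The products carry no formal charges. Each product is a saturated ring of five atoms, in the sequence C1, O2, S7, C5, C3, with the methylthio group on C1 and the aryl group on C5, and both C1 and C5 are stereocentres. The one group that is changed is that aryl group, which stands directly on C5, an atom that takes up a new bond. In the 3-chlorophenyl member, the ring bears one chlorine, meta to the carbon joined to C5. In the pentafluorophenyl member, all five remaining ring positions bear fluorine.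

No lower barrier is named where the two lie within 1.0 kcal/mol; every barrier below is an electronic energy in the gas phase; the energies at both levels rest on the geometries optimised at B3LYP-D3(BJ)/def2-SVP; a barrier means, for both members, the height above the separated molecules. At M06-2X/def2-TZVP one finds a barrier of 11.2 kcal/mol for the 3-chlorophenyl member and of 12.5 kcal/mol for the pentafluorophenyl member; the gap is 1.3 kcal/mol, and the lower barrier is the 3-chlorophenyl member's. At ωB97M-V/def2-TZVP, the 3-chlorophenyl member has a barrier of 11.7 kcal/mol and the pentafluorophenyl member one of 12.9 kcal/mol; the 3-chlorophenyl member's is the lower by 1.2 kcal/mol. Set against M06-2X/def2-TZVP, ωB97M-V/def2-TZVP moves the 3-chlorophenyl member's barrier by +0.5 kcal/mol and the pentafluorophenyl member's by +0.4 kcal/mol; the pentafluorophenyl member's barrier less the 3-chlorophenyl member's makes a gap of +1.3 kcal/mol before the change and of +1.2 kcal/mol after, a move of 0.1 kcal/mol. For the 481 pairs counted in this class, which 378 reactions make up, a gap moves by 0.2 kcal/mol in the median where a barrier moves by 0.3 kcal/mol (sizes alone), and by 0.4 kcal/mol or less in eight pairs of ten; among the 337 pairs with a called gap at M06-2X/def2-TZVP the order is the same at ωB97M-V/def2-TZVP for 320, the other way round for none and too close to call for 17; this pair is among those counted. Turning to a further pair of the class, the gap at M06-2X/def2-TZVP stands for the gap at ωB97M-V/def2-TZVP, give or take 0.4 kcal/mol in eight cases of ten; a barrier by itself moves by 0.3 kcal/mol in the median, more than a gap (0.2 kcal/mol) but less than twice as far; what is counted is how the change of level carries through a pair, not the error of either level. With 0.1 kcal/mol, the move of this pair's gap lies within the 0.4 kcal/mol that eight of ten keep; the 3-chlorophenyl member has the lower barrier at M06-2X/def2-TZVP and at ωB97M-V/def2-TZVP alike: the order holds.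

How often such an estimate holds was counted on some computed cases of the class; for further cases it may hold less often.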